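`N#CCC[N+:4]([B-:3](F)(F)[CH2:2][CH:8]=[CH2:9])=[CH2:1]`

The ring in which the bonds change has six atoms: C1, N4, B3, C2, C8 and C9, in that order. I write the step down: `N#CCC[N+:4]([B-:3](F)(F)[CH2:2][CH:8]=[CH2:9])=[CH2:1]>>N#CCC[N:4]([B:3](F)F)[CH2:1][CH2:9][CH:8]=[CH2:2]`. The step drawn here, read from left to right, is a transfer of the allyl group from boron to the imine carbon within the adduct of an allylborane with an imine, over a ring of six, giving an aminoborane.

Now I read the left side. N4 carries a positive formal charge and a double bond to C1. B3 carries a negative formal charge, two fluorine atoms and the allyl group, attached through C2. N4 also bears a two-carbon chain ending in a cyano group, and that chain stays intact on the right. C9 is the terminal alkene carbon of the allyl group.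

Now the right side. C9-C1 forms. C2-B3 breaks. C8-C2 rises to a double bond. C9-C8 drops to a single bond. N4-C1 drops to a single bond. Neither N4 nor B3 has a formal charge on this side. The ring at the saddle point is a chair.

I have my questions. How high is the saddle point? What becomes of that height when I change the kind of energy? What becomes of it when I keep the geometries and change the level? Where does the step end?

One saddle point can carry several correct barriers. I have to say which one I mean. I settle that now: what follows is electronic energy at ωB97M-V/def2-TZVP on geometries from B3LYP-D3(BJ)/def2-SVP in the gas phase, with each barrier counted from the reactant at its lowest located minimum, wherever nothing else is named.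

The step faces a barrier that comes to 8.0 kcal/mol in electronic energy above the reactant at its lowest located minimum at ωB97M-V/def2-TZVP//B3LYP-D3(BJ)/def2-SVP in the gas phase.

I move to the next kind of energy. The step shows a barrier that comes to 8.3 kcal/mol in electronic energy with zero-point energy above the reactant at its lowest located minimum at ωB97M-V/def2-TZVP//B3LYP-D3(BJ)/def2-SVP in the gas phase. The barrier, counted from the reactant at its lowest located minimum, moves by 0.3 kcal/mol when electronic energy with zero-point energy takes the place of electronic energy at B3LYP-D3(BJ)/def2-SVP in the gas phase: the two values count as about the same.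

Another kind of energy comes next. I write down a barrier that comes to 7.6 kcal/mol in enthalpy above the reactant at its lowest located minimum at ωB97M-V/def2-TZVP//B3LYP-D3(BJ)/def2-SVP in the gas phase. The barrier, counted from the reactant at its lowest located minimum, moves by 0.4 kcal/mol when enthalpy takes the place of electronic energy at B3LYP-D3(BJ)/def2-SVP in the gas phase: the two values count as about the same.

I change the kind of energy once more. The step shows a barrier that comes to 9.4 kcal/mol in free energy (harmonic, 1 atm) above the reactant at its lowest located minimum at ωB97M-V/def2-TZVP//B3LYP-D3(BJ)/def2-SVP in the gas phase. The barrier, counted from the reactant at its lowest located minimum, rises by 1.4 kcal/mol when free energy (harmonic, 1 atm) takes the place of electronic energy at B3LYP-D3(BJ)/def2-SVP in the gas phase.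

With the treatment of the low modes changed, the step shows a barrier that comes to 9.2 kcal/mol in free energy (low modes after Grimme, 1 atm) above the reactant at its lowest located minimum at ωB97M-V/def2-TZVP//B3LYP-D3(BJ)/def2-SVP in the gas phase. The barrier, counted from the reactant at its lowest located minimum, rises by 1.2 kcal/mol when free energy (low modes after Grimme, 1 atm) takes the place of electronic energy at B3LYP-D3(BJ)/def2-SVP in the gas phase.

One choice remains. The standard state of a free energy for a dissolved species is the fixed concentration or pressure to which that energy is referred. With the other standard state I write a barrier that comes to 9.4 kcal/mol in free energy (harmonic, 1 M) above the reactant at its lowest located minimum at ωB97M-V/def2-TZVP//B3LYP-D3(BJ)/def2-SVP in the gas phase. For the low-mode treatment I write a barrier that comes to 9.2 kcal/mol in free energy (low modes after Grimme, 1 M) above the reactant at its lowest located minimum at ωB97M-V/def2-TZVP//B3LYP-D3(BJ)/def2-SVP in the gas phase.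

Now I hold the geometries still and vary the level. One set of structures, the saddle point and the minima on both sides as optimised at B3LYP-D3(BJ)/def2-SVP, gives a barrier in electronic energy above the reactant at its lowest located minimum in the gas phase of 4.9 kcal/mol at B3LYP-D3(BJ)/def2-SVP, 5.5 kcal/mol at B3LYP/6-31G(d), 3.7 kcal/mol at PBE0-D3(BJ)/def2-TZVP, 7.4 kcal/mol at ωB97X-D/def2-TZVP and 8.0 kcal/mol at ωB97M-V/def2-TZVP. I take the levels one at a time. Set against B3LYP-D3(BJ)/def2-SVP, B3LYP/6-31G(d)//B3LYP-D3(BJ)/def2-SVP moves the barrier, counted from the reactant at its lowest located minimum, by 0.6 kcal/mol: the two values count as about the same; both barriers are in electronic energy in the gas phase. Set against B3LYP-D3(BJ)/def2-SVP, PBE0-D3(BJ)/def2-TZVP//B3LYP-D3(BJ)/def2-SVP lowers the barrier, counted from the reactant at its lowest located minimum, by 1.2 kcal/mol; both barriers are in electronic energy in the gas phase. Set against B3LYP-D3(BJ)/def2-SVP, ωB97X-D/def2-TZVP//B3LYP-D3(BJ)/def2-SVP raises the barrier, counted from the reactant at its lowest located minimum, by 2.5 kcal/mol; both barriers are in electronic energy in the gas phase.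

That leaves the end of the path, at `C=CCCN(CCC#N)B(F)F`. The step has a reaction energy of -23.8 kcal/mol in electronic energy between the minima at the two ends of the path at B3LYP-D3(BJ)/def2-SVP in the gas phase. It also has a reaction energy of -24.6 kcal/mol in electronic energy between the minima at the two ends of the path at ωB97M-V/def2-TZVP//B3LYP-D3(BJ)/def2-SVP in the gas phase.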